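Start with the bonds that have to be made and broken, and read them off the reaction: `Br[c:6]1o[cH:8][cH:2][cH:4]1.O=C/[CH:9]=[CH:7]/c1ccco1>>O=C[C@H:9]1[C@@H:8]2O[C@@:6](Br)([CH:4]=[CH:2]2)[C@@H:7]1c1ccco1`. Two bonds form, C6-C7 and C8-C9. C6 carries the bromine and C8 is the other ring carbon joined to the ring oxygen, while C7 carries the second five-membered ring and C9 carries the formyl group. Does any bond break outright? None does; the remaining changes are changes of order. C7-C9 drops to a single bond. C6-C4 and C2-C8 drop to single bonds, and C4-C2 rises to a double bond. The step drawn here, read from left to right, is a Diels-Alder reaction.

Where does the geometry come from? The saddle point and the minima on both sides were optimised at B3LYP-D3(BJ)/def2-SVP. At that saddle point the reacting atoms form a ring of six atoms, and the shape is endo. Every other level you meet today is a single point on those same structures.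

So you have three questions to put. How high is the barrier at the geometry's own level? How far does that number differ at each of the other levels? And what becomes of the reaction energy from level to level?

Before any number, one convention: unless the sentence names something else, read every energy as electronic energy at B3LYP-D3(BJ)/def2-SVP in the gas phase and every barrier as measured from the separated molecules.

Take the shifts before the barriers themselves. Start with the two levels that bear the name of the geometry's own level, one after the other. In electronic energy in the gas phase, the change from B3LYP-D3(BJ)/def2-SVP to B3LYP/def2-SVP//B3LYP-D3(BJ)/def2-SVP raises the barrier, counted from the separated molecules, by 11.8 kcal/mol. For the second of them the basis set is another one, and in electronic energy in the gas phase, the change from B3LYP-D3(BJ)/def2-SVP to B3LYP-D3(BJ)/def2-TZVP//B3LYP-D3(BJ)/def2-SVP raises the barrier, counted from the separated molecules, by 4.9 kcal/mol. Now leave that name behind. With the next level, in electronic energy in the gas phase, the change from B3LYP-D3(BJ)/def2-SVP to M06-2X/6-31G(d)//B3LYP-D3(BJ)/def2-SVP moves the barrier, counted from the separated molecules, by 1.0 kcal/mol: the two values count as about the same. The level after that brings another name, and in electronic energy in the gas phase, the change from B3LYP-D3(BJ)/def2-SVP to PBE0-D3(BJ)/def2-SVP//B3LYP-D3(BJ)/def2-SVP lowers the barrier, counted from the separated molecules, by 4.0 kcal/mol. Finally, in electronic energy in the gas phase, the change from B3LYP-D3(BJ)/def2-SVP to ωB97M-V/def2-TZVP//B3LYP-D3(BJ)/def2-SVP raises the barrier, counted from the separated molecules, by 2.0 kcal/mol.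

What stands at each level, then? Now the barriers themselves, from the geometry's own level onward in the same order: level after level on the same structures (the saddle point and the minima on both sides, from B3LYP-D3(BJ)/def2-SVP), the barrier in electronic energy above the separated molecules in the gas phase reads 18.4 kcal/mol at B3LYP-D3(BJ)/def2-SVP, 30.2 kcal/mol at B3LYP/def2-SVP, 23.3 kcal/mol at B3LYP-D3(BJ)/def2-TZVP, 17.4 kcal/mol at M06-2X/6-31G(d), 14.4 kcal/mol at PBE0-D3(BJ)/def2-SVP and 20.4 kcal/mol at ωB97M-V/def2-TZVP.

What of the reaction energies? Take them in that order too. The geometry's own level gives a reaction energy of -2.0 kcal/mol at B3LYP-D3(BJ)/def2-SVP in the gas phase, in electronic energy, between the separate, relaxed molecules of the two sides, and next comes a reaction energy of 9.2 kcal/mol at B3LYP/def2-SVP//B3LYP-D3(BJ)/def2-SVP in the gas phase, in electronic energy, between the separate, relaxed molecules of the two sides. Then you reach a reaction energy of 3.5 kcal/mol at B3LYP-D3(BJ)/def2-TZVP//B3LYP-D3(BJ)/def2-SVP in the gas phase, in electronic energy, between the separate, relaxed molecules of the two sides, and beside it stands a reaction energy of -9.7 kcal/mol at M06-2X/6-31G(d)//B3LYP-D3(BJ)/def2-SVP in the gas phase, in electronic energy, between the separate, relaxed molecules of the two sides. The two that remain are a reaction energy of -11.0 kcal/mol at PBE0-D3(BJ)/def2-SVP//B3LYP-D3(BJ)/def2-SVP in the gas phase, in electronic energy, between the separate, relaxed molecules of the two sides and a reaction energy of -9.4 kcal/mol at ωB97M-V/def2-TZVP//B3LYP-D3(BJ)/def2-SVP in the gas phase, in electronic energy, between the separate, relaxed molecules of the two sides.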